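How high is the barrier for this step, and how much does that number change from one level of theory to another?

Let us begin with the drawing, before any energy: `C/[N+:9]([O-:4])=[CH:1]/C1CC1.CC/[CH:7]=[CH:6]/C=O>>CC[C@H:7]1[C@@H:1](C2CC2)[N:9](C)[O:4][C@@H:6]1C=O`. In the first molecule, C1 carries a three-membered carbon ring and one hydrogen, and it is double-bonded to N9. N9 carries a methyl group and the formal positive charge, and its other neighbour, O4, carries the formal negative charge. In the second molecule, C7 and C6 share the double bond. C7 bears an ethyl group and C6 bears the formyl group. The product side shows what has to change. C1-C7 forms and O4-C6 forms, and those two new bonds close a five-membered ring that also holds N9. C1-N9 drops to a single bond, and C7-C6 drops to a single bond.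

As drawn, from left to right, this step is a 1,3-dipolar cycloaddition of a nitrone to an alkene.

The saddle point and the minima on both sides were optimised at B3LYP-D3(BJ)/def2-SVP in the gas phase. At the saddle point the reacting atoms form a ring of five atoms, and the structure is endo, with the formyl group's carbonyl s-cis to the reacting C7-C6 double bond. Every other level here is a single point on those geometries. That leaves three open questions. What does each other level do to the barrier? How high is the barrier at each level? What happens to the reaction energy?

What follows is electronic energy at B3LYP-D3(BJ)/def2-SVP in the gas phase, with each barrier counted from the separated molecules, wherever nothing else is named.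

Start with the dispersion term, which is the one thing that separates the first two levels in our list. At B3LYP-D3(BJ)/def2-SVP, in electronic energy, the D3(BJ) dispersion term lowers the barrier, counted from the separated molecules, by 10.3 kcal/mol. Next take ωB97X-D/6-311+G(d,p), whose name differs from that of the geometry's level in both functional and basis set. In electronic energy in the gas phase, the change from B3LYP-D3(BJ)/def2-SVP to ωB97X-D/6-311+G(d,p)//B3LYP-D3(BJ)/def2-SVP raises the barrier, counted from the separated molecules, by 6.1 kcal/mol.

Now for the barriers themselves, level by level. On the geometries optimised at B3LYP-D3(BJ)/def2-SVP, the saddle point's and those of the minima on both sides, the barrier in electronic energy above the separated molecules in the gas phase comes to 6.5 kcal/mol at B3LYP-D3(BJ)/def2-SVP, 16.8 kcal/mol at B3LYP/def2-SVP and 12.6 kcal/mol at ωB97X-D/6-311+G(d,p).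

Now the two ends of the step, with the levels in the same order. The calculation arrives at a -23.8 kcal/mol reaction energy at B3LYP-D3(BJ)/def2-SVP in the gas phase, in electronic energy, between the separate, relaxed molecules of the two sides. Next in the list stands a -13.2 kcal/mol reaction energy at B3LYP/def2-SVP//B3LYP-D3(BJ)/def2-SVP in the gas phase, in electronic energy, between the separate, relaxed molecules of the two sides. The third entry is a -25.1 kcal/mol reaction energy at ωB97X-D/6-311+G(d,p)//B3LYP-D3(BJ)/def2-SVP in the gas phase, in electronic energy, between the separate, relaxed molecules of the two sides.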